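The question is which bonds change in the step `CC(=O)O[C:2](=[CH2:9])[CH2:3][Se@@:5](C)=[O:6]>>CC(=O)O[C:2]([CH2:9][O:6][Se:5]C)=[CH2:3]`, and what barrier the calculation gives for it. The bond to be made is C9-O6, and the bond to be broken is C3-Se5. The step drawn here, read from left to right, is a [2,3]-sigmatropic rearrangement of an allylic sulfoxide or selenoxide (the Mislow-Evans type).

The reactant `[CH2:9]=[C:2]([CH2:3][Se@@:5](C)=[O:6])OC(C)=O` is an open chain with no ring as drawn. Its central carbon, C2, carries three partners: the terminal methylene carbon C9 through a double bond, the methylene carbon C3 through a single bond, and the oxygen of an acetate ester group. C3 links this alkene unit to selenium. Se5 bears C3, a methyl group and O6, with the selenium-oxygen link drawn as a double bond, and the drawing gives Se5 a defined configuration. O6 is terminal in the reactant, and C9 carries two hydrogens and no heteroatom. The two atoms that have to meet, O6 and C9, are the two ends of the chain C9, C2, C3, Se5, O6. At the transition state these reacting atoms form a ring of five atoms. In the same step C2-C3 rises to a double bond, while C9-C2 and Se5-O6 each drop to a single bond.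

The product `[CH2:3]=[C:2]([CH2:9][O:6][Se:5]C)OC(C)=O` has two new features, the C9-O6 bond and the C2-C3 double bond: O6 now links C9 to Se5, Se5 bears O6 and its methyl group with no configuration marked in the drawing, and C3 is the terminal methylene carbon. The acetate ester oxygen stays on C2, and neither it nor the methyl group on Se5 has a bond that changes.

Geometries from B3LYP-D3(BJ)/def2-SVP; on them electronic energies in the gas phase, barriers from the reactant at its lowest located minimum. From M06-2X/def2-TZVP to ωB97M-V/def2-TZVP this step's barrier goes from 20.6 kcal/mol to 20.4 kcal/mol: by -0.2 kcal/mol. For that change the class's median is +0.4 kcal/mol over 63 steps computed alike; eight of ten lie between -0.3 kcal/mol and +1.0 kcal/mol; this step lies inside that span. The class's median move, +0.4 kcal/mol, is small: what counts on a next step of this class computed alike is the allowance: the barrier at M06-2X/def2-TZVP with the median added came within 0.7 kcal/mol of the barrier at ωB97M-V/def2-TZVP in eight of ten or more of these steps. This step's own sum, 21.0 kcal/mol, misses its barrier at ωB97M-V/def2-TZVP by 0.6 kcal/mol: within the allowance; taken as it is, the barrier at M06-2X/def2-TZVP misses that at ωB97M-V/def2-TZVP by 0.2 kcal/mol; this step is itself among the 63 steps counted.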